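What can be trusted before any number comes in? Only what is drawn: `C1CC1/[CH:7]=[CH:2]/[CH:8]=[CH:9]/COC[CH:4]=[CH2:5]>>C1CC1[C@@H:7]1[CH2:5][C@H:4]2COC[C@@H:9]2[CH:8]=[CH:2]1`. A cyclopropyl group sits on C7. C7 ends a chain of four carbons, C7, C2, C8 and C9, with double bonds between C2 and C7 and between C8 and C9. C9 carries a methylene group, which leads through an ether oxygen and a second methylene group to C4. C4 and C5 make up the vinyl group at the far end.

The step drawn here, read from left to right, is an intramolecular Diels-Alder reaction.

Two bonds form, C9-C4 and C7-C5. C2-C7, C9-C8 and C4-C5 each drop to a single bond, and C8-C2 rises to a double bond. The product holds a six-membered carbon ring fused to a five-membered ring that contains the oxygen. At the saddle point of this path the ring fusion is trans.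

What should the climb cost? The forecaster reasoned that the vinyl group lacked a withdrawing group and that the cyclopropyl group was only a weak donor. It expected little polarization to lower the barrier. The forecaster thought the tether would remove an entropic cost and bring a cost of its own. It reasoned that the short link would hold the partners off a parallel approach, and that the trans fusion would add some twist. It expected a barrier somewhat above that of a simple unactivated intermolecular case.

And how far down should the product lie? The forecaster argued that trading two pi bonds for two sigma bonds would release much energy. It expected less release than in an unconstrained case because the fused rings would carry eclipsing and ring tension.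

What exactly is meant by a barrier here? Unless the sentence names something else, read every energy as electronic energy at ωB97M-V/def2-TZVP on geometries from B3LYP-D3(BJ)/def2-SVP in the gas phase and every barrier as measured from the reactant at its lowest located minimum. The climb to the saddle point comes out as a 27.2 kcal/mol barrier above the reactant at its lowest located minimum, in electronic energy at ωB97M-V/def2-TZVP//B3LYP-D3(BJ)/def2-SVP in the gas phase. The blind forecast of 26.0 kcal/mol for the barrier in electronic energy above the reactant at its lowest located minimum at ωB97M-V/def2-TZVP//B3LYP-D3(BJ)/def2-SVP in the gas phase was 1.2 kcal/mol too low, which counts as a hit.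

From where else can the count begin? The minimum at the reactant end of the path is a starting point of its own. Counted from there, the calculation has a 22.3 kcal/mol barrier above the minimum at the reactant end of the path, in electronic energy at ωB97M-V/def2-TZVP//B3LYP-D3(BJ)/def2-SVP in the gas phase.

Does the barrier depend on the level of theory? Keeping the structures of the saddle point and of the minima on both sides as B3LYP-D3(BJ)/def2-SVP gave them, the barrier in electronic energy above the reactant at its lowest located minimum in the gas phase is 23.3 kcal/mol at B3LYP-D3(BJ)/def2-SVP, 23.0 kcal/mol at B3LYP-D3(BJ)/6-31G(d), 20.7 kcal/mol at PBE0-D3(BJ)/def2-SVP, 26.1 kcal/mol at ωB97X-D/def2-SVP and 27.2 kcal/mol at ωB97M-V/def2-TZVP. Against the level that supplied the geometries, going from B3LYP-D3(BJ)/def2-SVP to B3LYP-D3(BJ)/6-31G(d)//B3LYP-D3(BJ)/def2-SVP, in electronic energy in the gas phase, moves the barrier, counted from the reactant at its lowest located minimum, by 0.3 kcal/mol: the two values count as about the same. In the same comparison, going from B3LYP-D3(BJ)/def2-SVP to PBE0-D3(BJ)/def2-SVP//B3LYP-D3(BJ)/def2-SVP, in electronic energy in the gas phase, lowers the barrier, counted from the reactant at its lowest located minimum, by 2.6 kcal/mol. A third comparison remains: going from B3LYP-D3(BJ)/def2-SVP to ωB97X-D/def2-SVP//B3LYP-D3(BJ)/def2-SVP, in electronic energy in the gas phase, raises the barrier, counted from the reactant at its lowest located minimum, by 2.8 kcal/mol.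

Where does the step lead? The calculation has a -34.1 kcal/mol reaction energy between the reactant and the product, each at its lowest located minimum, in electronic energy at ωB97M-V/def2-TZVP//B3LYP-D3(BJ)/def2-SVP in the gas phase. The blind forecast of -31.0 kcal/mol for the reaction energy in electronic energy between the reactant and the product, each at its lowest located minimum at ωB97M-V/def2-TZVP//B3LYP-D3(BJ)/def2-SVP in the gas phase was 3.1 kcal/mol too high. The path has a -38.9 kcal/mol reaction energy between the minima at the two ends of the path, in electronic energy at ωB97M-V/def2-TZVP//B3LYP-D3(BJ)/def2-SVP in the gas phase. The same path also has a -34.4 kcal/mol reaction energy between the minima at the two ends of the path, in electronic energy at B3LYP-D3(BJ)/def2-SVP in the gas phase.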